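The first thought on seeing `CC[C:7]#[N+:8][CH2-:2].CC(=O)O[CH:3]=[CH2:4]>>CC[C:7]1=[N:8][CH2:2][C@@H:3](OC(C)=O)[CH2:4]1` is that a ring closes and that no bond breaks. The step drawn here, read from left to right, is a 1,3-dipolar cycloaddition of a nitrile ylide to an alkene. Partner A is `[CH2-:2][N+:8]#[C:7]CC`, which bears C2, C7 and N8, and partner B is `[CH2:4]=[CH:3]OC(C)=O`, which bears C3 and C4. Two bonds form, C7-C4 and C2-C3. In partner A, C2 carries the formal negative charge and N8 the formal positive charge. In partner B, C3 bears the acetoxy group and C4 is the terminal methylene carbon. The product is a five-membered ring.

Where on the path should the transition state sit? The forecaster reasoned that a strongly exothermic closure should place it on the reactant side. Both forming bonds should then still be long at the saddle point.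

Which forming bond should be the tighter? The forecaster pictured a high-lying filled orbital on C2 and a low-lying empty orbital on C7. It reasoned that the ester oxygen should feed the double bond and make C4 the nucleophilic end. It expected that C4 and the nitrilium carbon C7 would be the best matched pair, and it expected C7-C4 to be the tighter contact. The forecaster expected the acetoxy group on C3 to keep C2-C3 long.

How high should the barrier be? The forecaster judged the ylide to be highly reactive and assumed that the alkene would lack strongly activating groups. It guessed that a real barrier should remain all the same.

How high is the barrier in the calculation? Energies are given in electronic energy at ωB97X-D/def2-TZVP//B3LYP-D3(BJ)/def2-SVP in the gas phase and a barrier is counted from the separated molecules, unless something else is named. Split into its parts, the 10.8 kcal/mol of electronic energy to distort partner A, the 4.1 kcal/mol of electronic energy to distort partner B and the electronic interaction energy of -11.8 kcal/mol between them add up to the barrier of 3.1 kcal/mol in electronic energy above the separated molecules at B3LYP-D3(BJ)/def2-SVP in the gas phase. The electronic distortion energy of partner B at B3LYP-D3(BJ)/def2-SVP in the gas phase, 4.1 kcal/mol, is smaller than that of partner A, 10.8 kcal/mol. The reference figure is a 7.0 kcal/mol barrier above the separated molecules, in electronic energy at ωB97X-D/def2-TZVP//B3LYP-D3(BJ)/def2-SVP in the gas phase. The blind forecast of 10.0 kcal/mol for the barrier in electronic energy above the separated molecules at ωB97X-D/def2-TZVP//B3LYP-D3(BJ)/def2-SVP in the gas phase lies 3.0 kcal/mol over the calculated value. Across the whole step the calculation has a -77.9 kcal/mol reaction energy between the separate, relaxed molecules of the two sides, in electronic energy at ωB97X-D/def2-TZVP//B3LYP-D3(BJ)/def2-SVP in the gas phase.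

How long are the two forming bonds at the saddle point? The optimised structure has a C7-C4 distance of 2.40 Å at the transition state. The forecast of 2.20 Å for C7-C4 is 0.20 Å shorter than the calculated value. For the other new bond it has a C2-C3 distance of 2.50 Å. The forecast of 2.70 Å for C2-C3 is 0.20 Å longer than the calculated value. The product end brings a C7-C4 distance of 1.52 Å at the product end of the path and a C2-C3 distance of 1.55 Å. The saddle point carries a single imaginary frequency of 328i cm-1. Of the stretching of the two forming bonds in the imaginary mode, C7-C4 makes up 34%.

Which way does charge run between the partners? The gap from the HOMO of partner B to the LUMO of partner A at B3LYP-D3(BJ)/def2-SVP, 6.9 eV, is larger than the gap from the HOMO of partner A to the LUMO of partner B at B3LYP-D3(BJ)/def2-SVP, 4.8 eV. Bond orders are Wiberg bond orders in the IAO basis and charges are IAO charges, at B3LYP-D3(BJ)/def2-SVP. Partner A has given up 0.12 e of charge at the transition state, and partner B has taken up 0.12 e of charge at the transition state.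

How far along the path does the saddle point stand? In the calculation the two new contacts appear as C7-C4 with a bond order of 0.25 at the transition state and C2-C3 with a bond order of 0.23. On average the two forming bonds stand at 25% of their change in bond order. The blind forecast that the transition state would be early holds: the saddle point is early.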